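`COc1ccc([C:9]2=[C:7](Cl)[CH2:8][O:2][C:4](=O)[CH2:1]2)cc1>>COc1ccc([C:9]([C:7](Cl)=[CH2:8])=[CH2:1])cc1.O=[C:4]=[O:2]`

`CO[C:9]1=[C:7](Cl)[CH2:8][O:2][C:4](=O)[CH2:1]1>>CO[C:9]([C:7](Cl)=[CH2:8])=[CH2:1].O=[C:4]=[O:2]`

Each of the two reactions drawn here, read from left to right, is a retro-hetero-Diels-Alder loss of carbon dioxide from a 3,6-dihydro-2-pyranone to a diene.

What stays the same in both reactions is the ring and what happens to it. Each reactant is a six-membered ring that holds one ring oxygen, a carbonyl group and one carbon-carbon double bond, with a chlorine atom on that double bond. Read round the ring, the atoms are C9, C7, C8, O2, C4 and C1: C9 and C7 carry the double bond, the chlorine sits on C7, C8 and C1 are methylene carbons, and C4 is the carbonyl carbon. Two bonds break, C1-C4 and C8-O2, and no new bond joins atoms that were apart. As drawn, C1-C9 rises to a double bond, C7-C8 rises to a double bond, O2-C4 rises to a double bond, and C9-C7 drops to a single bond. The one group that is changed stands on C9. The 4-methoxyphenyl member has a benzene ring there, attached through a ring carbon and bearing a methoxy group at its para position; the methoxy member has a methoxy group, attached through its oxygen. C9 is an end of neither breaking bond, and it stands next to C1, which loses C1-C4. The products are carbon dioxide, built from C4, O2 and the carbonyl oxygen, and a diene whose carbon chain runs C8, C7, C9, C1, with the chlorine on C7 and the varied group on C9.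

Both kinds of energy rest on the geometries computed at B3LYP-D3(BJ)/def2-SVP, and the harmonic frequencies are computed there too; a barrier means, for both members, the height above the reactant at its lowest located minimum; a gap is called only where it is larger than 1.0 kcal/mol; the level B3LYP-D3(BJ)/def2-SVP and the gas phase hold for every barrier here; for the free energies every molecule counts as an ideal gas at 1 atm and 298.15 K.

The 4-methoxyphenyl member's barrier stands at 37.5 kcal/mol and the methoxy member's at 32.5 kcal/mol in electronic energy: the methoxy member has the lower one, by 5.0 kcal/mol.

The barriers in free energy are 35.7 kcal/mol for the 4-methoxyphenyl member and 31.0 kcal/mol for the methoxy member; the methoxy member's is the lower by 4.7 kcal/mol.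

With the change of the kind of energy the 4-methoxyphenyl member's barrier moves by -1.8 kcal/mol and the methoxy member's by -1.5 kcal/mol; with its sign, as the methoxy member's barrier less the 4-methoxyphenyl member's, the gap reads -5.0 kcal/mol and then -4.7 kcal/mol: a move of 0.3 kcal/mol.

Over 387 counted pairs, made of 306 reactions of this class, a single barrier moves by a median of 2.1 kcal/mol, the gap of a pair by a median of 0.5 kcal/mol, signs left aside; eight of ten gaps keep within 1.1 kcal/mol; among the 267 pairs with a called gap in electronic energy the order is the same in free energy for 242, the other way round for 1 and too close to call for 24; this pair is one of those counted.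

When a further pair of the class is taken up, the estimate of the gap in free energy is the gap in electronic energy, to within 1.1 kcal/mol in eight cases of ten; a single barrier is another matter: its median move, 2.1 kcal/mol, is at least twice the gap's, 0.5 kcal/mol; what is counted is how the change of the kind of energy carries through a pair, not the error of the harmonic treatment.

Here the gap moves by 0.3 kcal/mol and so lies within the 1.1 kcal/mol that eight of ten keep; the pair's order holds: the methoxy member has the lower barrier in electronic energy and in free energy.

How often such an estimate holds was counted on some computed cases of the class; for further cases it may hold less often.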